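`C[C@H:2]1[O:7][C:9](=O)[CH2:1][CH:5]=[C:6]1Cc1ccccc1`

Look at the reactant as drawn and start with what hangs on the ring. You have six ring atoms, with an ester group built into them. C2 carries a methyl group and is bonded to the ring oxygen O7. Its neighbour C6 carries a benzyl group and holds the ring double bond to C5. C1 is a methylene group set between C5 and the carbonyl carbon C9.

What happens to all this? Here is the step as drawn: `C[C@H:2]1[O:7][C:9](=O)[CH2:1][CH:5]=[C:6]1Cc1ccccc1>>C/[CH:2]=[C:6](\Cc1ccccc1)[CH:5]=[CH2:1].O=[C:9]=[O:7]`. As drawn, from left to right, this step is a retro-hetero-Diels-Alder loss of carbon dioxide from a 3,6-dihydro-2-pyranone to a diene. Two bonds break, C1-C9 and C2-O7. C1-C5, C6-C2 and O7-C9 each rise to a double bond, and C5-C6 drops to a single bond.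

How high should the climb be? The forecaster reasoned that the barrier should be high, since two single bonds must be largely broken before the diene and carbon dioxide repay anything. It expected the alkyl groups at the alkene termini to lower that barrier slightly.

And the balance of the whole step? The forecaster argued that a new carbon-oxygen pi bond and a new conjugated carbon-carbon pi bond would compensate for the lost ester carbon-oxygen bond and the lost carbon-carbon bond. It expected the step to be mildly downhill, helped by the conjugated, well-substituted diene.

Now to the calculation. What follows is electronic energy at ωB97M-V/def2-TZVP on geometries from B3LYP-D3(BJ)/def2-SVP in the gas phase wherever nothing else is named, with each barrier counted from the reactant at its lowest located minimum. The step comes out with a 42.5 kcal/mol barrier in electronic energy above the reactant at its lowest located minimum at ωB97M-V/def2-TZVP//B3LYP-D3(BJ)/def2-SVP in the gas phase. The blind forecast of 40.0 kcal/mol for the barrier in electronic energy above the reactant at its lowest located minimum at ωB97M-V/def2-TZVP//B3LYP-D3(BJ)/def2-SVP in the gas phase lies 2.5 kcal/mol under the calculated value.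

What if you start on the path itself? Then the climb comes to a 41.1 kcal/mol barrier in electronic energy above the minimum at the reactant end of the path at ωB97M-V/def2-TZVP//B3LYP-D3(BJ)/def2-SVP in the gas phase.

Now change the functional and leave the geometries alone. On the geometries optimised at B3LYP-D3(BJ)/def2-SVP, the saddle point's and those of the minima on both sides, the barrier in electronic energy above the reactant at its lowest located minimum in the gas phase comes to 36.0 kcal/mol at B3LYP-D3(BJ)/def2-SVP, 42.8 kcal/mol at M06-2X/6-311+G(d,p), 41.0 kcal/mol at PBE0-D3(BJ)/def2-SVP, 40.3 kcal/mol at ωB97X-D/6-311+G(d,p) and 42.5 kcal/mol at ωB97M-V/def2-TZVP. Take the geometry's own level as your reference. Against that reference, in electronic energy in the gas phase, the change from B3LYP-D3(BJ)/def2-SVP to M06-2X/6-311+G(d,p)//B3LYP-D3(BJ)/def2-SVP raises the barrier, counted from the reactant at its lowest located minimum, by 6.8 kcal/mol. Likewise, in electronic energy in the gas phase, the change from B3LYP-D3(BJ)/def2-SVP to PBE0-D3(BJ)/def2-SVP//B3LYP-D3(BJ)/def2-SVP raises the barrier, counted from the reactant at its lowest located minimum, by 4.9 kcal/mol. And in electronic energy in the gas phase, the change from B3LYP-D3(BJ)/def2-SVP to ωB97X-D/6-311+G(d,p)//B3LYP-D3(BJ)/def2-SVP raises the barrier, counted from the reactant at its lowest located minimum, by 4.3 kcal/mol.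

Solvent comes last. Going from the gas phase to a conductor-like polarizable continuum model of toluene at B3LYP-D3(BJ)/def2-SVP, in electronic energy, lowers the barrier, counted from the reactant at its lowest located minimum, by 1.3 kcal/mol. Then, going from the gas phase to a conductor-like polarizable continuum model of acetonitrile at B3LYP-D3(BJ)/def2-SVP, in electronic energy, lowers the barrier, counted from the reactant at its lowest located minimum, by 2.8 kcal/mol. Finally, going from the gas phase to the SMD (solvation model based on density) continuum model of acetonitrile at B3LYP-D3(BJ)/def2-SVP, in electronic energy, lowers the barrier, counted from the reactant at its lowest located minimum, by 2.4 kcal/mol.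

Where does the step lead? The path ends with a -0.3 kcal/mol reaction energy in electronic energy between the minima at the two ends of the path at B3LYP-D3(BJ)/def2-SVP in the gas phase. The step shows a 1.4 kcal/mol reaction energy in electronic energy between the minima at the two ends of the path at ωB97M-V/def2-TZVP//B3LYP-D3(BJ)/def2-SVP in the gas phase. The step also carries a 5.0 kcal/mol reaction energy in electronic energy between the separate, relaxed molecules of the two sides at ωB97M-V/def2-TZVP//B3LYP-D3(BJ)/def2-SVP in the gas phase. The blind forecast of -4.0 kcal/mol for the reaction energy in electronic energy between the separate, relaxed molecules of the two sides at ωB97M-V/def2-TZVP//B3LYP-D3(BJ)/def2-SVP in the gas phase lies 9.0 kcal/mol under the calculated value.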